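`COC(=O)O[C:5]1=[CH:8][C@H:6](c2ccccc2)[S:1](=O)(=O)[CH2:2]1>>COC(=O)O[C:5](/[CH:8]=[CH:6]/c1ccccc1)=[CH2:2].O=[S:1]=O`

`CC(=O)[C:5]1=[CH:8][C@H:6](c2ccccc2)[S:1](=O)(=O)[CH2:2]1>>CC(=O)[C:5](/[CH:8]=[CH:6]/c1ccccc1)=[CH2:2].O=[S:1]=O`

As drawn, from left to right, either reaction is a cheletropic loss of sulfur dioxide from a 3-sulfolene to a diene.

The single change between the two drawings is the group on C5. The methoxycarbonyloxy member has an oxygen atom on C5, and that oxygen carries a carbonyl carbon with a methoxy group. The acetyl member has a carbonyl carbon directly on C5, and that carbon carries a methyl group. Everything else in the two reactants is the same.

Each reactant is a five-membered cyclic sulfone with one ring double bond. Going round the ring: S1 carries two oxo oxygens and is bonded to C2 and C6. C2 is a methylene carbon joined to C5. C5 is double-bonded to C8, which bears one hydrogen. C8 is joined to C6, a stereocentre with one hydrogen and a phenyl group.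

In both members two bonds break, C6-S1 and C2-S1. As drawn, C8-C5 drops to a single bond. C6-C8 rises to a double bond. C5-C2 rises to a double bond.

The varied group sits on C5, which belongs to neither breaking bond. C5 is directly bonded to C2, an atom that loses its bond to S1, and it is an end of both C8-C5 and C5-C2.

The products are sulfur dioxide, made of S1 and its two oxygens, and an open-chain diene. Its methylene end is C2, C5 still bears the varied group, and C6 still bears the phenyl group, with the C6-C8 double bond drawn trans.

A barrier means, for both members, the height above the reactant at its lowest located minimum; the energies in both media rest on the geometries optimised in the gas phase; two barriers that lie 1.0 kcal/mol or less apart count as too close to call; the numbers compared are electronic energies at B3LYP-D3(BJ)/def2-SVP.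

For the methoxycarbonyloxy member the barrier in the gas phase is 15.5 kcal/mol, for the acetyl member it is 14.1 kcal/mol, a gap of 1.4 kcal/mol with the acetyl member as the lower.

In a conductor-like polarizable continuum model of toluene one finds a barrier of 15.4 kcal/mol for the methoxycarbonyloxy member and of 14.8 kcal/mol for the acetyl member, a gap of 0.6 kcal/mol: too close to call.

The methoxycarbonyloxy member's barrier moves by -0.1 kcal/mol from the gas phase to the conductor-like model of toluene, the acetyl member's by +0.7 kcal/mol; the acetyl member's barrier less the methoxycarbonyloxy member's makes a gap of -1.4 kcal/mol before the change and of -0.6 kcal/mol after, a move of 0.8 kcal/mol.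

For the 397 pairs counted in this class, which 293 reactions make up, the median size of a barrier's move is 0.6 kcal/mol, that of a gap's move 0.4 kcal/mol; 0.8 kcal/mol or less is the move of eight gaps in ten; where the gap is called in the gas phase, in 225 pairs, the order holds in the conductor-like model of toluene in 197, turns in none and is too close to call in 28; the count takes in this pair too.

When a further pair of the class is taken up, the gap in the gas phase stands for the gap in the conductor-like model of toluene, give or take 0.8 kcal/mol in eight cases of ten; against a gap's 0.4 kcal/mol, a barrier's own median move is 0.6 kcal/mol: more, but not twice as much; these numbers are on the change of medium alone, not on how true the continuum model is.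

This pair's own move of the gap, 0.8 kcal/mol, lies within the 0.8 kcal/mol that covers eight cases of ten; the order of the two is called in the gas phase and too close to call in the conductor-like model of toluene.

How often such an estimate holds was counted on some computed cases of the class; for further cases it may hold less often.

On the same geometries the more reliable ωB97M-V/def2-TZVP gives gas-phase barriers of 29.2 kcal/mol for the methoxycarbonyloxy member and 28.0 kcal/mol for the acetyl member.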